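The bonds to be made in `[CH2:6]=[CH:3][CH:9]=[O:4].C1C[CH:7]=[CH:8]1>>C1C[C@@H:7]2[O:4][CH:9]=[CH:3][CH2:6][C@H:8]12` are C6-C8 and O4-C7, and no pair of bonded atoms comes apart. As drawn, from left to right, this step is a hetero-Diels-Alder reaction of a heterodiene with an alkene. On the left stands `[CH2:6]=[CH:3][CH:9]=[O:4]`, an open chain of four heavy atoms in which the methylene end C6 is double-bonded to C3, C3 is singly bonded to C9, and C9, which bears one hydrogen, is double-bonded to O4. Beside it stands `[CH:7]1=[CH:8]CC1`, a four-membered carbon ring in which C7 and C8 share the double bond and bear one hydrogen each, while the other two ring atoms are methylene groups. On the right, `[CH:3]1=[CH:9][O:4][C@H:7]2CC[C@H:8]2[CH2:6]1` is a single bicyclic molecule: a six-membered ring of O4, C9, C3, C6, C8 and C7 shares the C8-C7 edge with the four-membered ring. C6-C3, C9-O4 and C8-C7 each drop to a single bond, and C3-C9 rises to a double bond. C7 and C8 are stereocentres in the product, each drawn with a defined configuration. The geometries come from B3LYP-D3(BJ)/def2-SVP and stay the same at both levels; by reaction energy is meant the difference between the separate, relaxed molecules of the two sides; all energies are electronic energies in the gas phase. From B3LYP-D3(BJ)/def2-SVP to B3LYP-D3(BJ)/def2-TZVP this step's reaction energy goes from -37.0 kcal/mol to -29.7 kcal/mol; that is a shift of +7.3 kcal/mol. For this class (174 counted steps), the shift has a median of +7.1 kcal/mol, eight of ten from +6.6 kcal/mol to +7.9 kcal/mol; this step, one of those counted, lies inside that span. As to a further step of the class, add 7.1 kcal/mol to the value at B3LYP-D3(BJ)/def2-SVP, and the result estimates that step's reaction energy at B3LYP-D3(BJ)/def2-TZVP, allowing 0.8 kcal/mol, that span's farthest reach from its median; the margin is on the shift between the two levels alone, not on how accurate either level is. Applied to this step, the rule turns -37.0 kcal/mol into -29.9 kcal/mol (plus 7.1 kcal/mol); the value computed at B3LYP-D3(BJ)/def2-TZVP is -29.7 kcal/mol, 0.2 kcal/mol away, inside the margin.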